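`c1coc(/[CH:7]=[CH:3]/[CH:5]=[CH2:6])c1.N#C/[CH:2]=[CH:9]/Cl`

Six carbon atoms, C7, C3, C5, C6, C9 and C2, make up the ring of reacting atoms at the saddle point, and every bond that changes lies within it. The diene `c1coc(/[CH:7]=[CH:3]/[CH:5]=[CH2:6])c1` carries a furyl group on C7 and ends in the methylene carbon C6. The alkene `N#C/[CH:2]=[CH:9]/Cl` carries the cyano group on C2 and the chlorine atom on C9. In the product `N#C[C@@H:2]1[C@H:7](c2ccco2)[CH:3]=[CH:5][CH2:6][C@H:9]1Cl` the bonds C6-C9 and C7-C2 are new bonds. C6-C5, C3-C7 and C9-C2 each drop to a single bond. C5-C3 rises to a double bond. The furyl-bearing carbon is thus joined to the cyano-bearing carbon, and the methylene end to the chlorine-bearing carbon. The transition state is the endo one.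

The saddle point and the minima on both sides were optimised at B3LYP-D3(BJ)/def2-SVP in the gas phase; each further level enters as a single point on those geometries. How high is the barrier at the geometry's own level? What does each of the other levels give for it, and what for the reaction energy? By how much, and in which direction, does each differ from the geometry's own level?

A convention comes before the energies: unless something else is named, an energy here is an electronic energy at B3LYP-D3(BJ)/def2-SVP in the gas phase, and a barrier is counted from the separated molecules. For the approach of the two molecules to this saddle point the calculation finds a barrier of 12.4 kcal/mol in electronic energy above the separated molecules at B3LYP-D3(BJ)/def2-SVP in the gas phase. The single point with the same basis set yields a barrier of 23.9 kcal/mol in electronic energy above the separated molecules at B3LYP/def2-SVP//B3LYP-D3(BJ)/def2-SVP in the gas phase. Next in the series stands a barrier of 10.9 kcal/mol in electronic energy above the separated molecules at PBE0-D3(BJ)/def2-SVP//B3LYP-D3(BJ)/def2-SVP in the gas phase. Its companion is a barrier of 13.7 kcal/mol in electronic energy above the separated molecules at PBE0-D3(BJ)/def2-TZVP//B3LYP-D3(BJ)/def2-SVP in the gas phase. The series closes with a barrier of 17.8 kcal/mol in electronic energy above the separated molecules at ωB97X-D/6-311+G(d,p)//B3LYP-D3(BJ)/def2-SVP in the gas phase.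

The reaction energies are taken in the same order. The ring closure has a reaction energy in electronic energy between the separate, relaxed molecules of the two sides at B3LYP-D3(BJ)/def2-SVP in the gas phase that comes to -39.3 kcal/mol. The second level gives a reaction energy in electronic energy between the separate, relaxed molecules of the two sides at B3LYP/def2-SVP//B3LYP-D3(BJ)/def2-SVP in the gas phase that comes to -27.9 kcal/mol. The third entry is a reaction energy in electronic energy between the separate, relaxed molecules of the two sides at PBE0-D3(BJ)/def2-SVP//B3LYP-D3(BJ)/def2-SVP in the gas phase that comes to -49.1 kcal/mol. The fourth is a reaction energy in electronic energy between the separate, relaxed molecules of the two sides at PBE0-D3(BJ)/def2-TZVP//B3LYP-D3(BJ)/def2-SVP in the gas phase that comes to -42.7 kcal/mol. The fifth is a reaction energy in electronic energy between the separate, relaxed molecules of the two sides at ωB97X-D/6-311+G(d,p)//B3LYP-D3(BJ)/def2-SVP in the gas phase that comes to -44.6 kcal/mol.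

The shifts of the barrier against the geometry's own level remain. Going from B3LYP-D3(BJ)/def2-SVP to B3LYP/def2-SVP//B3LYP-D3(BJ)/def2-SVP, in electronic energy in the gas phase, raises the barrier, counted from the separated molecules, by 11.6 kcal/mol. Going from B3LYP-D3(BJ)/def2-SVP to PBE0-D3(BJ)/def2-SVP//B3LYP-D3(BJ)/def2-SVP, in electronic energy in the gas phase, lowers the barrier, counted from the separated molecules, by 1.5 kcal/mol. Going from B3LYP-D3(BJ)/def2-SVP to PBE0-D3(BJ)/def2-TZVP//B3LYP-D3(BJ)/def2-SVP, in electronic energy in the gas phase, raises the barrier, counted from the separated molecules, by 1.3 kcal/mol. Going from B3LYP-D3(BJ)/def2-SVP to ωB97X-D/6-311+G(d,p)//B3LYP-D3(BJ)/def2-SVP, in electronic energy in the gas phase, raises the barrier, counted from the separated molecules, by 5.4 kcal/mol.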